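I start with what the forecaster could see. It had the two drawn structures, the list of bonds that change, and the level and medium of the calculation. It had no energy, no length and no bond order. I put myself in the same place and read the structures.

The reactant is `CC(O)(CN)C(=O)O`. The product is `[H]/N=C/C(C)(O)C(O)O`. With labels the whole change reads `CC(O)([C:6](O)=[O:8])[CH2:5][NH2:9]>>[H]/[N:9]=[CH:5]/C(C)(O)[CH:6](O)[OH:8]`. C5 carries H5 and the amino nitrogen N9. N9 carries H9. C6 is the carbon of the acid group, and O8 is its doubly bonded oxygen. C5 and C6 hang on one and the same quaternary carbon, which also bears a methyl and a hydroxyl group.

Two hydrogens move. C5-H5 breaks and C6-H5 forms. N9-H9 breaks and O8-H9 forms. C5-N9 rises to a double bond. C6-O8 drops to a single bond. The reacting atoms close a ring of six atoms at the transition state. I commit to that bookkeeping and go on.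

Now the forecast. The forecaster reasoned that H5 travels as a hydride and H9 as a proton. It thought the carbon-to-carbon shift would be the costly part, since the two carbons are not bonded to each other and could not easily approach. The forecaster judged the proton move to be comparatively easy, but it thought that this could not make the hydride move much cheaper. From that it expected a high barrier. The forecaster argued that trading an amine and an acid for an imine and a geminal diol should cost energy, so the transition state should be late. It therefore expected the bond from C5 to H5 to be well stretched at that point. It also expected the new bond from O8 to H9 to be already rather short.

Now the calculation, one item at a time. I need a convention before any energy: unless something else is named, an energy here is an electronic energy at ωB97M-V/def2-TZVP on geometries from B3LYP-D3(BJ)/def2-SVP in the gas phase, and a barrier is counted from the minimum at the reactant end of the path. For the climb from `CC(O)(CN)C(=O)O` the result is a 74.8 kcal/mol barrier in electronic energy above the minimum at the reactant end of the path at ωB97M-V/def2-TZVP//B3LYP-D3(BJ)/def2-SVP in the gas phase. On the height: the blind forecast of 68.0 kcal/mol for the barrier in electronic energy above the minimum at the reactant end of the path at ωB97M-V/def2-TZVP//B3LYP-D3(BJ)/def2-SVP in the gas phase lies 6.8 kcal/mol under the calculated value. The two ends of the path are separated by a 24.2 kcal/mol reaction energy in electronic energy between the minima at the two ends of the path at ωB97M-V/def2-TZVP//B3LYP-D3(BJ)/def2-SVP in the gas phase. The saddle point carries a single imaginary frequency of 1110i cm-1.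

Next the hydride pair. I take the breaking bond. It starts from a C5-H5 distance of 1.11 Å at the reactant end of the path. The optimised saddle point has a C5-H5 distance of 1.77 Å at the transition state. The forecast of 1.38 Å for C5-H5 is 0.39 Å shorter than the calculated value. Its partner shows a C6-H5 distance of 1.35 Å, on the way to a C6-H5 distance of 1.12 Å at the product end of the path.

Then the proton pair. On the nitrogen side I find an N9-H9 distance of 1.02 Å at the reactant end of the path and then an N9-H9 distance of 1.08 Å at the transition state. On the oxygen side the structure has an O8-H9 distance of 1.59 Å. For this contact, the forecast of 1.10 Å for O8-H9 is 0.49 Å shorter than the calculated value.

What moves in the imaginary mode? C6-H5 makes up 46% of the stretching of the four forming and breaking bonds in the imaginary mode, and C5-H5 makes up 39% of the stretching of the four forming and breaking bonds in the imaginary mode. For the proton side, O8-H9 makes up 11% of the stretching of the four forming and breaking bonds in the imaginary mode, and N9-H9 makes up 3% of the stretching of the four forming and breaking bonds in the imaginary mode.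

How far has each bond come? One definition is due here: by bond order is meant the Wiberg bond order in the IAO basis, by charge the IAO charge, at B3LYP-D3(BJ)/def2-SVP. For the hydride pair, C5-H5 has made 73% of its change in bond order at the transition state, and C6-H5 has made 62% of its change in bond order. For the proton pair, N9-H9 has made 23% of its change in bond order, and O8-H9 has made 21% of its change in bond order. As for the sequence, along the path C5-H5 changes before N9-H9, and along the path O8-H9 lags behind C6-H5. Along the path N9-H9 and O8-H9 change together. The path has a single stage.

I check the charge on the moving hydrogen. The calculation has H5 with a charge of 0.10 e at the reactant end of the path and H5 with a charge of -0.04 e at the transition state. The other hydrogen appears as H9 with a charge of 0.25 e at the reactant end of the path and H9 with a charge of 0.29 e at the transition state.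

The remaining question is where the saddle point lies on the path. On average the four forming and breaking bonds stand at 45% of their change in bond order. On its place along the way: the blind forecast that the transition state would be late does not hold: the saddle point is central.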